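`N[c:5]1[cH:8][o:9][cH:1][cH:3]1`

One bond has to be made, C5-H3, and two have to go: C3-H3 breaks and O9-C1 breaks. The whole change reads `N[c:5]1[cH:8][o:9][cH:1][cH:3]1>>N[C@H:5]([CH:8]=[O:9])[C:3]#[CH:1]`.

What do the drawn structures say about the starting point? The reactant `N[c:5]1[cH:8][o:9][cH:1][cH:3]1` is a ring of five atoms, four carbons and the oxygen O9, with an amino group on C5. C3 stands between C5 and C1 and carries H3. O9 links C1 and C8.

What has become of these atoms in the product? In `N[C@H:5]([CH:8]=[O:9])[C:3]#[CH:1]` the ring is open. The former H3 now sits on C5, which keeps its amino group and holds the aldehyde carbon C8 on one side and C3 on the other. The bond C1-C3 is drawn as a triple bond, and C8 and O9 make up the carbonyl group. C5 and C3 are neighbours, so the hydrogen moves from one carbon to the next one.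

Three things are open. Where on the path does the transition state lie? Does the move of the hydrogen go along with the opening of the ring, or does one of them come ahead of the other? And how high is the barrier?

Two conventions are needed to follow the atoms: bond orders are Wiberg bond orders in the IAO basis and charges are IAO charges, and energies are given in electronic energy at B3LYP-D3(BJ)/def2-SVP in the gas phase, unless something else is named, and a barrier is counted from the minimum at the reactant end of the path.

Where does H3 stand near the reactant end of the stretch, and what holds O9 to C1 there? In the calculation, 4% into the stretch of the path in which the bonds change, the electronic energy at B3LYP-D3(BJ)/def2-SVP in the gas phase stands at 75.5 kcal/mol above the minimum at the reactant end of the path; C5-H3 is 1.55 Å long (bond order 0.14), C3-H3 is 1.18 Å long (0.74), O9-C1 is 1.35 Å long (1.21).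

The next thing to look for is the top of the path. For the reacting atoms the calculation has a ring of six atoms at that place, and the transition state lies at 24% of the stretch of the path in which the bonds change.

How do the hydrogen and the ring oxygen stand there? At the point next to it, 24% into the stretch of the path in which the bonds change, the electronic energy at B3LYP-D3(BJ)/def2-SVP in the gas phase stands at 92.6 kcal/mol above the minimum at the reactant end of the path; C5-H3 is 1.18 Å long (bond order 0.62), C3-H3 is 1.56 Å long (0.19), O9-C1 is 1.40 Å long (1.04).

That leaves the sequence of the hydrogen shift and the ring opening to be settled. On the side of the new bond, along the path C5-H3 changes before O9-C1. On the side of the old one, along the path O9-C1 lags behind C3-H3.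

Is there a resting place between the two events? According to the computed profile, the path runs in one stage.

What is left to look at is the far end of the stretch, where the distance between O9 and C1 tells how open the ring is. There, 98% into the stretch of the path in which the bonds change, the electronic energy at B3LYP-D3(BJ)/def2-SVP in the gas phase stands at 70.7 kcal/mol above the minimum at the reactant end of the path; C5-H3 is 1.11 Å long (bond order 0.88), C3-H3 is 2.09 Å long (0.00), O9-C1 is 2.09 Å long (0.17).

Now the height of the climb. The path itself has a barrier in electronic energy above the minimum at the reactant end of the path at B3LYP-D3(BJ)/def2-SVP in the gas phase that comes to 92.6 kcal/mol. A single-point energy on the same geometries yields a barrier in electronic energy above the minimum at the reactant end of the path at ωB97M-V/def2-TZVP//B3LYP-D3(BJ)/def2-SVP in the gas phase that comes to 89.5 kcal/mol.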